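In `CC(C)=[C:4]=[O:1].CC[C:9](C)=[C:2]=O>>CC[C@@:9]1(C)[C:4](=C(C)C)[O:1][C:2]1=O`, C9 bears an ethyl and a methyl group, and the carbon next to C4 bears two methyl groups. C2 and C4 carry no alkyl group of their own; each stands between two double bonds.

As drawn, from left to right, this step is a [2+2] cycloaddition of two ketenes to a 4-alkylidene beta-lactone (the diketene type).

Which molecule is which? On the left, `CC(C)=[C:4]=[O:1]` is dimethylketene, with C4 as its central carbon and O1 as its oxygen. Beside it, `CC[C:9](C)=[C:2]=O` is ethylmethylketene, with C9 as its substituted end and C2 as its central carbon; the oxygen on C2 carries no label. On the right, `CC[C@]1(C)C(=O)OC1=C(C)C` is one molecule that holds the atoms of both, so two molecules become one.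

Which bonds are new? C9-C4 forms, joining the substituted end of ethylmethylketene to the central carbon of dimethylketene. C2-O1 forms, joining the central carbon of ethylmethylketene to the oxygen of dimethylketene. The ring of the product has four atoms: C9, C4, O1 and C2.

What becomes of the double bonds at these atoms? C9-C2 drops to a single bond, and C4-O1 drops to a single bond.

What does the product show at C9? That carbon is a stereocentre, and the product is drawn as one of its two mirror forms.

A reaction energy here is the product side's energy less the reactant side's, taken between the separate, relaxed molecules of the two sides; everything here is at B3LYP-D3(BJ)/def2-SVP in the gas phase, the geometries and harmonic frequencies too; in this class two molecules become one; 298.15 K, every species an ideal gas at 1 atm. This step has an electronic reaction energy of -36.8 kcal/mol; in free energy it stands at -19.4 kcal/mol: a correction of +17.4 kcal/mol. By itself the entropy term is +14.7 kcal/mol: of two molecules' translation and rotation only one molecule's is left in the product; the rest of the correction, +2.7 kcal/mol, is zero-point energy and thermal enthalpy. Leaving the class aside and counting all 22,021 computed steps in which two molecules become one, none larger than 28 non-hydrogen atoms, +18.1 kcal/mol is the median correction, and from +16.1 kcal/mol to +19.7 kcal/mol lie four in five; for a similar step of a class not counted here: add 18.1 kcal/mol to its electronic reaction energy; margin 2.0 kcal/mol. That margin comes from the classes counted, most of them cycloadditions, and does not hold for every class: many steps that join two molecules add only about 15 kcal/mol. Set apart as this class, 134 counted steps show a median correction of +17.4 kcal/mol, with +16.9 kcal/mol to +18.1 kcal/mol for four in five; this step lies inside that range. With the class known, add 17.4 kcal/mol to a further step's electronic reaction energy to get the one in free energy, with a margin of 0.7 kcal/mol (how far that range reaches from its median); the two margins come from how far the corrections scatter; the error of the level itself is in neither. This step by the coarser rule: -18.7 kcal/mol, against -19.4 kcal/mol from the calculation, a gap of 0.7 kcal/mol, inside that rule's margin of 2.0 kcal/mol. The class's rule on this step: -36.8 kcal/mol plus 17.4 kcal/mol gives -19.4 kcal/mol, which is the computed value to the tenth; on this step the class's rule is the closer of the two.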